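The five-membered ring of `C[C:4]1=[C:5](c2ccccc2Cl)[N:9](C)[C:7](=[O:1])[C:3]1=O` holds two adjacent carbonyl groups. C7, which carries O1, sits between C3 and N9, and N9 bears a methyl group. C3 is the ketone carbon, and its other ring neighbour is C4, which also bears a methyl group. C4 is double-bonded to C5, the ring carbon that carries the chlorophenyl group and closes the ring at N9.

The step as drawn is `C[C:4]1=[C:5](c2ccccc2Cl)[N:9](C)[C:7](=[O:1])[C:3]1=O>>C[C:4](/[C:5](c1ccccc1Cl)=[N:9]/C)=[C:3]=O.[C-:7]#[O+:1]`.

As drawn, from left to right, this step is a loss of carbon monoxide from a pyrrole-2,3-dione to an imidoylketene.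

N9-C7 and C7-C3 break, and C7 leaves with O1 as `[C-]#[O+]`. The four remaining ring atoms stay connected in `C/[N:9]=[C:5](/[C:4](C)=[C:3]=O)c1ccccc1Cl`. N9-C5 rises to a double bond, C3-C4 rises to a double bond, and C4-C5 drops to a single bond.

The forecaster reasoned that the C7-C3 bond between the two carbonyl carbons was the weakest link. The forecaster judged the amide bond N9-C7 to be the costly part. Its cleavage should surrender the delocalization of the nitrogen lone pair into the C7 carbonyl before the imine and ketene could form. For the overall energy, two single bonds would be traded for a very strong carbon-oxygen triple bond and a ketene cumulene. The forecaster reasoned that the amide delocalization and the ring bonding would be lost, so the step should be uphill.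

How high is the saddle point? What follows is electronic energy at ωB97M-V/def2-TZVP on geometries from B3LYP-D3(BJ)/def2-SVP in the gas phase wherever nothing else is named, with each barrier counted from the reactant at its lowest located minimum. The calculation places it at a 47.5 kcal/mol barrier in electronic energy above the reactant at its lowest located minimum at ωB97M-V/def2-TZVP//B3LYP-D3(BJ)/def2-SVP in the gas phase. The blind forecast of 37.0 kcal/mol for the barrier in electronic energy above the reactant at its lowest located minimum at ωB97M-V/def2-TZVP//B3LYP-D3(BJ)/def2-SVP in the gas phase lies 10.5 kcal/mol under the calculated value.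

Other levels can be applied to the same structures. Keeping the structures of the saddle point and of the minima on both sides as B3LYP-D3(BJ)/def2-SVP gave them, the barrier in electronic energy above the reactant at its lowest located minimum in the gas phase is 49.5 kcal/mol at B3LYP-D3(BJ)/def2-SVP, 46.8 kcal/mol at B3LYP-D3(BJ)/6-31G(d), 50.9 kcal/mol at ωB97X-D/6-311+G(d,p) and 47.5 kcal/mol at ωB97M-V/def2-TZVP. Going from B3LYP-D3(BJ)/def2-SVP to B3LYP-D3(BJ)/6-31G(d)//B3LYP-D3(BJ)/def2-SVP, in electronic energy in the gas phase, lowers the barrier, counted from the reactant at its lowest located minimum, by 2.7 kcal/mol. Going from B3LYP-D3(BJ)/def2-SVP to ωB97X-D/6-311+G(d,p)//B3LYP-D3(BJ)/def2-SVP, in electronic energy in the gas phase, raises the barrier, counted from the reactant at its lowest located minimum, by 1.4 kcal/mol.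

The path leads on to the imidoylketene and carbon monoxide. The step has a reaction energy of 31.8 kcal/mol in electronic energy between the minima at the two ends of the path at ωB97M-V/def2-TZVP//B3LYP-D3(BJ)/def2-SVP in the gas phase. The calculation also yields a reaction energy of 31.8 kcal/mol in electronic energy between the separate, relaxed molecules of the two sides at ωB97M-V/def2-TZVP//B3LYP-D3(BJ)/def2-SVP in the gas phase. The geometry's own level gives a reaction energy of 40.4 kcal/mol in electronic energy between the minima at the two ends of the path at B3LYP-D3(BJ)/def2-SVP in the gas phase. The blind forecast of 13.0 kcal/mol for the reaction energy in electronic energy between the separate, relaxed molecules of the two sides at ωB97M-V/def2-TZVP//B3LYP-D3(BJ)/def2-SVP in the gas phase lies 18.8 kcal/mol under the calculated value.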